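In the azide `O=[N+]([O-])c1cccc([N:4]=[N+:2]=[N-:3])c1`, N4 carries a phenyl ring with a nitro group meta to N4, and N2 stands between N4 and the terminal atom N3. In the alkyne `CO[C:8]#[CH:9]`, C8 bears a methoxy group through its oxygen, and C9 bears a hydrogen. The step as drawn is `O=[N+]([O-])c1cccc([N:4]=[N+:2]=[N-:3])c1.CO[C:8]#[CH:9]>>CO[c:8]1[n:4](-c2cccc([N+](=O)[O-])c2)[n:2][n:3][cH:9]1`.

The step drawn here, read from left to right, is a 1,3-dipolar cycloaddition of an azide to an alkyne.

The new bonds are N4-C8 and N3-C9. The product holds a ring of five atoms, three of them nitrogen.

From these structures one would expect the methoxy group to push electron density onto C9. The forecaster reasoned that the nitroaryl group would pull density from the azide and leave N3 as its electrophilic end. The forecaster argued that pairing N3 with C9 and N4 with C8 should be the electronically preferred orientation, and that this pairing should lower the barrier against an unactivated case. The forecaster judged that an uncatalysed step should still face a real barrier. The forecaster expected a strongly downhill step, since two new sigma bonds and a delocalised ring should replace a high-energy alkyne.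

For every figure that follows, energies are given in electronic energy at ωB97M-V/def2-TZVP//B3LYP-D3(BJ)/def2-SVP in the gas phase and a barrier is counted from the separated molecules, unless something else is named. Between the separated partners and the saddle point, the calculation places a barrier of 17.2 kcal/mol at ωB97M-V/def2-TZVP//B3LYP-D3(BJ)/def2-SVP in the gas phase, in electronic energy, above the separated molecules. For the height of this climb, the blind forecast of 22.0 kcal/mol for the barrier in electronic energy above the separated molecules at ωB97M-V/def2-TZVP//B3LYP-D3(BJ)/def2-SVP in the gas phase lies 4.8 kcal/mol over the calculated value.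

That figure is one of several that the same saddle point can carry. Zero-point energy is the vibrational energy that a molecule retains even in its lowest vibrational state. With that term included, the climb stands at a barrier of 17.8 kcal/mol at ωB97M-V/def2-TZVP//B3LYP-D3(BJ)/def2-SVP in the gas phase, in electronic energy with zero-point energy, above the separated molecules. Enthalpy comes next, with a barrier of 17.5 kcal/mol at ωB97M-V/def2-TZVP//B3LYP-D3(BJ)/def2-SVP in the gas phase, in enthalpy, above the separated molecules. The step to free energy brings a barrier of 29.0 kcal/mol at ωB97M-V/def2-TZVP//B3LYP-D3(BJ)/def2-SVP in the gas phase, in free energy (harmonic, 1 atm), above the separated molecules. A separate treatment of the low modes yields a barrier of 30.4 kcal/mol at ωB97M-V/def2-TZVP//B3LYP-D3(BJ)/def2-SVP in the gas phase, in free energy (low modes after Grimme, 1 atm), above the separated molecules. A change of standard state gives a barrier of 27.1 kcal/mol at ωB97M-V/def2-TZVP//B3LYP-D3(BJ)/def2-SVP in the gas phase, in free energy (harmonic, 1 M), above the separated molecules. The same change, applied to the low-mode treatment, gives a barrier of 28.5 kcal/mol at ωB97M-V/def2-TZVP//B3LYP-D3(BJ)/def2-SVP in the gas phase, in free energy (low modes after Grimme, 1 M), above the separated molecules.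

The method of the energy calculation is the next thing to vary, with the structures held as they are. On this question, the barrier in electronic energy above the separated molecules in the gas phase, always with the saddle point and the minima on both sides as optimised at B3LYP-D3(BJ)/def2-SVP, comes to 10.9 kcal/mol at B3LYP-D3(BJ)/def2-SVP, 15.1 kcal/mol at B3LYP/6-31G(d), 14.6 kcal/mol at PBE0-D3(BJ)/def2-TZVP, 15.2 kcal/mol at ωB97X-D/def2-SVP and 17.2 kcal/mol at ωB97M-V/def2-TZVP. Set against the level of the geometries, going from B3LYP-D3(BJ)/def2-SVP to B3LYP/6-31G(d)//B3LYP-D3(BJ)/def2-SVP, in electronic energy in the gas phase, raises the barrier, counted from the separated molecules, by 4.2 kcal/mol. In the same comparison, going from B3LYP-D3(BJ)/def2-SVP to PBE0-D3(BJ)/def2-TZVP//B3LYP-D3(BJ)/def2-SVP, in electronic energy in the gas phase, raises the barrier, counted from the separated molecules, by 3.7 kcal/mol. Finally, going from B3LYP-D3(BJ)/def2-SVP to ωB97X-D/def2-SVP//B3LYP-D3(BJ)/def2-SVP, in electronic energy in the gas phase, raises the barrier, counted from the separated molecules, by 4.3 kcal/mol.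

The path ends at the product. The step has a -74.5 kcal/mol reaction energy at ωB97M-V/def2-TZVP//B3LYP-D3(BJ)/def2-SVP in the gas phase, in electronic energy, between the minima at the two ends of the path. The geometry's own level gives a -72.1 kcal/mol reaction energy at B3LYP-D3(BJ)/def2-SVP in the gas phase, in electronic energy, between the minima at the two ends of the path. The relaxed partners show a -78.0 kcal/mol reaction energy at ωB97M-V/def2-TZVP//B3LYP-D3(BJ)/def2-SVP in the gas phase, in electronic energy, between the separate, relaxed molecules of the two sides. The blind forecast of -62.0 kcal/mol for the reaction energy in electronic energy between the separate, relaxed molecules of the two sides at ωB97M-V/def2-TZVP//B3LYP-D3(BJ)/def2-SVP in the gas phase lies 16.0 kcal/mol over the calculated value.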